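What could the forecaster see, and what not? It saw the two structures and the bonds that change, and it saw no number of any calculation. The reaction as drawn is `Cc1cn(-c2ccccc2)[c:5]([O-:1])n1.c1cc(ccc1[CH2:3][Br:6])F>>c1cc(F)ccc1[CH2:3][O:1][c:5]1nc(C)cn1-c1ccccc1.[Br-:6]`. The change drawn is a substitution of halide by an aryloxide.

The drawing alone tells a good deal. The substrate is a five-membered ring with two nitrogens, a phenyl group on one nitrogen and a methyl group on a ring carbon, and O1 on C5 bears the negative charge. In the fluorobenzyl bromide, the methylene carbon C3 stands on a fluorinated benzene ring and carries Br6. O1-C3 forms and C3-Br6 breaks. In the product O1 is bonded to both C5 and C3, and Br6 stands alone as bromide.

What has to be known beyond the drawing? Two things: how high the barrier is, and how long the two bonds are at the saddle point. The forecaster reasoned that the negative charge would be shared with C5, the ring nitrogens and the ring system, though it was mistaken about C5 and the phenyl-bearing nitrogen: by resonance, O1 shares the charge with the other nitrogen and the CH of the five-membered ring. That sharing should make the anion a weaker nucleophile than a simple alkoxide, and it should push the barrier up. The forecaster argued that the benzylic centre would offset this. The neighbouring ring should support the loosely bound carbon at the transition state, and bromide should be a very good leaving group. The forecaster inferred a single value for the barrier from that balance. It expected a clearly exergonic step, and that should mean a somewhat early transition state. It pictured C3-Br6 stretched beyond its normal length and O1-C3 long compared with the product.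

What can test all this?

The origin of both geometries and energies is OrbMol v2 (a neural network potential). The zero is the partners' complex, with gas-phase free energy (low modes after Grimme, 298 K, 1 atm), where nothing else is named.

How high is the step? The computation yields a 13.3 kcal/mol barrier. The blind forecast of 11.0 kcal/mol for the barrier lies 2.3 kcal/mol under the calculated value. The path began from a single initial conformer.

What of the new bond? The optimised structures have O1-C3 of length 1.45 Å at the end of the path and O1-C3 measuring 2.06 Å at the saddle point. The guess of 2.05 Å for O1-C3 is 0.01 Å shorter than the calculated value.

A length alone leaves open how much bonding is present, so a second measure is needed. Bond orders (Wiberg) and charges stem from GFN2-xTB. The saddle point has O1-C3 with a bond order of 0.29 at the transition state. Does the link between O1 and the ring carbon respond as well? The computed structure has C5-O1 with a bond order of 1.33.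

Has charge moved between the partners? The substrate has given up charge at the transition state, and the fluorobenzyl bromide has taken up charge at the transition state.

How are the attacking and leaving atoms arranged around the central carbon? The calculation returns an angle O1-C3-Br6 of 166° at the saddle point.

One bond remains to be examined, the one that breaks. Its bonding at the transition state comes to C3-Br6 with a bond order of 0.45 at the transition state. For its length, the two structures to compare have C3-Br6 at 1.99 Å at the reactant end of the path and C3-Br6 measuring 2.50 Å at the transition state. The guess of 2.33 Å for C3-Br6 is 0.17 Å shorter than the calculated value. The potential imitates ωB97M-V/def2-TZVPD.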